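`C[n:5]1[n:1][n:7][c:4](-c2ccc(-c3ccccc3F)o2)[n:9]1`

Notes to self, reading the drawing: a methyl group sits on N5, a furan ring is attached to C4 through one of the furan carbons next to oxygen, and the whole step is `C[n:5]1[n:1][n:7][c:4](-c2ccc(-c3ccccc3F)o2)[n:9]1>>C[N-:5][N+:9]#[C:4]c1ccc(-c2ccccc2F)o1.[N:1]#[N:7]`.

As drawn, from left to right, this step is a loss of dinitrogen from a 2-substituted tetrazole to a nitrile imine.

Left side first: one molecule. Its tetrazole is a five-membered ring of four nitrogens and one carbon, with no formal charges. Walking the ring from the methyl-bearing nitrogen gives N5, N1, N7, C4, N9, then N5 again. C4 is the ring carbon, with N7 and N9 as its ring neighbours. N5 has N1 and N9 as its ring neighbours. The other furan carbon next to oxygen carries a phenyl ring, and that phenyl ring has fluorine on a carbon next to its point of attachment.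

Two bonds go: C4-N7 breaks and N5-N1 breaks. Each of them is a ring bond, and they lie on either side of the N1-N7 pair. No bond on the right joins two atoms that were apart on the left.

Right side: two molecules. One is dinitrogen, built from N1 and N7, with N1-N7 drawn as a triple bond. The other is the nitrile imine, an open chain that reads methyl, N5, N9, C4, furan ring. C4-N9 is drawn as a triple bond there. N5 has a formal negative charge and N9 a formal positive charge.

Each reaction energy is taken between the separate, relaxed molecules of the two sides; the comparison is of electronic energies in the gas phase; only the level of the energy changes: the geometries are those of B3LYP-D3(BJ)/def2-SVP.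

From B3LYP-D3(BJ)/def2-SVP to B3LYP-D3(BJ)/def2-TZVP this step's reaction energy goes from 24.2 kcal/mol to 17.1 kcal/mol: the reaction energy shifts by -7.1 kcal/mol.

Over 274 counted steps of this class, the shift has a median of -7.1 kcal/mol, eight of ten from -7.6 kcal/mol to -6.4 kcal/mol; among those counted, this step lies inside that span.

With a further step of this class in hand, take 7.1 kcal/mol off the value at B3LYP-D3(BJ)/def2-SVP, and the result estimates its reaction energy at B3LYP-D3(BJ)/def2-TZVP, with a margin of 0.7 kcal/mol (how far the span above reaches from its median); what the margin covers is the shift's spread among the counted steps, not the error of either level.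

Worked on this step, 24.2 kcal/mol less 7.1 kcal/mol makes 17.1 kcal/mol: the value at B3LYP-D3(BJ)/def2-TZVP, to the tenth.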